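The bonds at stake in `O=[C:9]1[CH2:8][CH2:3][N:7]1c1c(F)c(F)c(F)c(F)c1F>>O=[C:9]=[N:7]c1c(F)c(F)c(F)c(F)c1F.[CH2:8]=[CH2:3]` are C8-C9 and C3-N7, and both of them break.

As drawn, from left to right, this step is a [2+2] cycloreversion of a beta-lactam to an alkene and an isocyanate.

What is the reactant? `O=[C:9]1[CH2:8][CH2:3][N:7]1c1c(F)c(F)c(F)c(F)c1F` has a four-membered ring, and its atoms run N7, C9, C8, C3 and back to N7. C9 is the carbonyl carbon of the lactam, with its oxygen outside the ring, and it is bonded to N7 and C8. C8 and C3 are methylene carbons, each with two hydrogens and nothing else beyond its ring neighbours.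

What sits on the nitrogen? N7 has no hydrogen. Its three neighbours are C9, C3 and one carbon of a pentafluorophenyl group. That group is a six-carbon aromatic ring in which each of the other five carbons has a fluorine.

Where in the four-membered ring do the breaking bonds lie? C8-C9 and C3-N7 stand opposite each other, and the ring opens at these two places. The other opposite pair, C8-C3 and N7-C9, keeps its atoms joined.

What is new in the products? The one molecule has become two. C8-C3 rises to a double bond, and this gives ethene, `C=C`, with two hydrogens on each carbon. N7-C9 rises to a double bond, and this gives `O=[C:9]=[N:7]c1c(F)c(F)c(F)c(F)c1F`, in which C9 has two double bonds, one to oxygen and one to N7, while N7 has the pentafluorophenyl group as its other neighbour.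

Both barriers are electronic energies in the gas phase, counted from the reactant at its lowest located minimum, on geometries from B3LYP-D3(BJ)/def2-SVP.

From B3LYP-D3(BJ)/def2-SVP to B3LYP-D3(BJ)/def2-TZVP this step's barrier goes from 53.7 kcal/mol to 48.1 kcal/mol: by -5.6 kcal/mol.

The 42 steps of its class computed alike show -4.8 kcal/mol in the median for that change, eight of ten between -5.2 kcal/mol and -4.2 kcal/mol: this step lies under the lower end of that span.

Add the class's median to a barrier at B3LYP-D3(BJ)/def2-SVP: in eight of ten or more of these steps the sum lay within 0.6 kcal/mol of the barrier at B3LYP-D3(BJ)/def2-TZVP; on a next step of the class allow for as much.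

On this step itself 53.7 kcal/mol with the median added gives 48.9 kcal/mol, 0.8 kcal/mol from the 48.1 kcal/mol at B3LYP-D3(BJ)/def2-TZVP: outside that allowance; taken as it is, the barrier at B3LYP-D3(BJ)/def2-SVP misses that at B3LYP-D3(BJ)/def2-TZVP by 5.6 kcal/mol; this step is one of the 42 steps counted.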